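Exam question: follow the step `C/[N+:8]([CH2-:6])=[CH:3]/[C:9](C)=O.CC(=O)O[CH:4]=[CH2:1]>>CC(=O)O[C@H:4]1[CH2:6][N:8](C)[C@H:3]([C:9](C)=O)[CH2:1]1` from its reactant end to its product end, and state where the transition state lies and how high the barrier is.

The step drawn here, read from left to right, is a 1,3-dipolar cycloaddition of an azomethine ylide to an alkene.

At the reactant end the drawing shows two separate molecules, with neither new bond in place. The ylide `C/[N+:8]([CH2-:6])=[CH:3]/[C:9](C)=O` is built around N8, which has a formal positive charge and carries a methyl group. On one side of N8 stands C6, a methylene end with a formal negative charge. On the other side stands C3, doubly bonded to N8 and joined to C9, the carbonyl carbon of an acetyl group. The alkene `CC(=O)O[CH:4]=[CH2:1]` has a terminal methylene, C1, doubly bonded to C4, and C4 carries the acetoxy group through its oxygen.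

The labels in the drawn product show what has to happen. Two bonds form, C3-C1 and C6-C4, each joining one end of the ylide to one end of the alkene. C1-C4 and C3-N8 each drop to a single bond. The product `CC(=O)O[C@@H:4]1[CH2:1][C@@H:3]([C:9](C)=O)[N:8](C)[CH2:6]1` has a five-membered ring of four carbons and one nitrogen. Around this ring N8 stands between C3 and C6, and C1 stands between C3 and C4, so the acetyl and acetoxy groups sit on ring atoms linked through C1.

Unless the sentence names something else, read every energy as electronic energy at B3LYP-D3(BJ)/def2-SVP in the gas phase and every barrier as measured from the complex of the two partners. By bond order is meant the Wiberg bond order in the IAO basis, by charge the IAO charge.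

Where does the transition state lie? The transition state is reached at 43% of the stretch of the path in which the bonds change. Now to the pairs C3 and C1, C6 and C4: at 43% of the stretch of the path in which the bonds change, the electronic energy at B3LYP-D3(BJ)/def2-SVP in the gas phase is 11.9 kcal/mol above the complex of the two partners, with C3-C1 at 2.48 Å (bond order 0.26), C6-C4 at 2.19 Å (0.37). The transition state is endo, with acetoxy as the reference group on the alkene, and in it the carbonyl group at C9 is s-cis to the reacting C3-N8 double bond.

How high is the barrier? The climb comes out as an 11.9 kcal/mol barrier above the complex of the two partners, in electronic energy at B3LYP-D3(BJ)/def2-SVP in the gas phase, with a 13.2 kcal/mol barrier above the complex of the two partners, in electronic energy at ωB97M-V/def2-TZVP//B3LYP-D3(BJ)/def2-SVP in the gas phase beside it.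

Is this transition state early or late? Early or late is judged here by the bond orders: on average the two forming bonds have come 32% of their way at the transition state (early under 40%, late over 60%), which makes it early; the place on the way, in per cent of the stretch, is a second measure. Along the path the bonds change in one stage.

The same pairs, C3 and C1, C6 and C4, come up once more on the product side: at 98% of the stretch of the path in which the bonds change, the electronic energy at B3LYP-D3(BJ)/def2-SVP in the gas phase is 26.9 kcal/mol below the complex of the two partners, with C3-C1 at 1.78 Å (bond order 0.86), C6-C4 at 1.56 Å (0.96). At 98% of that stretch the path is not yet at its end: the energy there lies 9.5 kcal/mol above the minimum at the product end of the path. The calculation finds a -36.4 kcal/mol reaction energy between the minima at the two ends of the path, in electronic energy at B3LYP-D3(BJ)/def2-SVP in the gas phase. For steps of this kind the more reliable ωB97M-V/def2-TZVP puts the reaction energy about 9 kcal/mol lower than B3LYP-D3(BJ)/def2-SVP does, which would make it about -45 kcal/mol for this step.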